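Two bonds have to break in `O=[S@@:1]1[CH2:2][CH:6]=[CH:9][C@@H:5](C2CC2)[O:3]1>>O=[S:1]=[O:3].C1CC1/[CH:5]=[CH:9]/[CH:6]=[CH2:2]`: C2-S1 and C5-O3. The step drawn here, read from left to right, is a retro-hetero-Diels-Alder loss of sulfur dioxide from a sultine to a diene. The reactant `O=[S@@:1]1[CH2:2][CH:6]=[CH:9][C@@H:5](C2CC2)[O:3]1` is a six-membered ring of S1, C2, C6, C9, C5 and O3 in that order, with a double bond between C6 and C9. S1 carries a further oxygen outside the ring, doubly bonded to it, and is a stereocentre as drawn. C2 is a methylene carbon joining S1 to C6. C5 bears one hydrogen and a cyclopropyl group, is joined to O3 and C9, and is also a stereocentre as drawn. The product side holds two separate molecules. The first, `O=[S:1]=[O:3]`, is sulfur dioxide, made up of S1, O3 and that further oxygen. The second, `[CH2:2]=[CH:6]/[CH:9]=[CH:5]/C1CC1`, is an open-chain diene with its methylene end at C2 and the cyclopropyl group on C5, its C9-C5 double bond drawn trans. No new bond joins atoms that are apart in the reactant. C2-C6 rises to a double bond, C9-C5 rises to a double bond, O3-S1 rises to a double bond, and C6-C9 drops to a single bond. Neither S1 nor C5 is a stereocentre in the products. Electronic energies in the gas phase are used throughout; the two levels differ in how the energy is computed, not in the structures: the geometries are those of B3LYP-D3(BJ)/def2-SVP; by reaction energy is meant the difference between the separate, relaxed molecules of the two sides. For this step the calculation gives a reaction energy of 10.9 kcal/mol at M06-2X/def2-TZVP and of 9.3 kcal/mol at ωB97M-V/def2-TZVP, a shift of -1.6 kcal/mol. For this class (326 counted steps), shifts run from -2.5 kcal/mol to -1.1 kcal/mol in eight cases of ten, with a median of -2.0 kcal/mol; among those counted, this step lies inside that span. On a further step of the class, its reaction energy at M06-2X/def2-TZVP less 2.0 kcal/mol stands for the one at ωB97M-V/def2-TZVP, usually to within 0.9 kcal/mol, as far as that span reaches from the median; it is the shift's spread that the margin measures: how near either level comes to the true value is another matter. Worked on this step, 10.9 kcal/mol less 2.0 kcal/mol makes 8.9 kcal/mol; at ωB97M-V/def2-TZVP the calculation gives 9.3 kcal/mol, 0.4 kcal/mol away, inside the margin.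

How often such an estimate holds was counted on some computed cases of the class; for further cases it may hold less often.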